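Note to self, one step to keep: `C[S@:6](=[O:9])[CH2:3]/[CH:1]=[CH:7]/c1ccc(Cl)cc1>>C[S:6][O:9][C@@H:7](c1ccc(Cl)cc1)[CH:1]=[CH2:3]`. Starting from the groups: S6 carries a methyl group and the oxygen O9, and its third partner is the methylene carbon C3. C3 is joined to C1, and C1 is joined by a trans double bond to C7, which bears a para-chlorophenyl ring and one hydrogen. As drawn, from left to right, this step is a [2,3]-sigmatropic rearrangement of an allylic sulfoxide or selenoxide (the Mislow-Evans type).

On the left stands an open-chain sulfoxide, drawn with S6 as its stereocentre. On the right stands an allylic sulfenate ester: S6 has just two partners, the methyl group and O9, and O9 is bonded to C7. C7 is the stereocentre of this molecule, with four different partners: O9, the para-chlorophenyl ring, a hydrogen and C1. C1 and C3 make up a vinyl group, with C3 as its methylene end. The new bond on the product side is C7-O9, and the bond that is gone is C3-S6. C1-C3 rises to a double bond, while C7-C1 and S6-O9 each drop to a single bond. At the transition state, the reacting atoms form a ring of five atoms.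

All energies are electronic energies in the gas phase; reaction energies are differences between the reactant and the product, each at its lowest located minimum; one set of geometries, optimised at B3LYP-D3(BJ)/def2-SVP, serves both levels. This step's reaction energy reads 1.3 kcal/mol at M06-2X/def2-TZVP and 2.1 kcal/mol at ωB97M-V/def2-TZVP, a shift of +0.8 kcal/mol. Among the 139 steps counted for this class, the median shift is +1.4 kcal/mol, with eight of ten between 0.0 kcal/mol and +2.2 kcal/mol; this step is among those counted and lies inside that span. On a further step of the class, the class's rule gives its reaction energy at ωB97M-V/def2-TZVP as the one at M06-2X/def2-TZVP plus 1.4 kcal/mol, give or take 1.4 kcal/mol, that span's farthest reach from its median; such a margin covers the move from one level to the other and says nothing of the error left at the second. This step by the rule: 1.3 kcal/mol plus 1.4 kcal/mol comes to 2.7 kcal/mol; the value computed at ωB97M-V/def2-TZVP is 2.1 kcal/mol, a gap of 0.6 kcal/mol, inside the margin.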